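In `C=[C:8](C)/[C:2](CC)=[CH:6]\[O:3]C` C6 bears one hydrogen and a methoxy group, attached through O3, and is double-bonded to C2, which bears an ethyl group and an isopropenyl group attached through C8. The reaction as drawn is `C=[C:8](C)/[C:2](CC)=[CH:6]\[O:3]C>>C=[C:8](C)[O:3]C.CC[C:2]#[CH:6]`. A carbon-oxygen bond forms, a carbon-carbon bond breaks, a carbon-oxygen bond breaks and a carbon-carbon double bond becomes a triple bond: this pattern the step shares with the other members of its class, steps that start from one molecule, all from a public data set, all recomputed at one level. Membership goes by the changing bonds and by which of them share an atom, not by what else the molecule bears; the largest member has 10 non-hydrogen atoms. The reactant is a single open-chain molecule, a diene whose two carbon-carbon double bonds are joined by C2-C8. One of them, C2-C6, is the one that carries the methoxy group; the other runs from C8 to a terminal methylene carbon, and C8 also bears a methyl group. Neither C2 nor C8 has a hydrogen of its own, and O3 has a methyl group as its second substituent. As drawn, the methoxy group and the isopropenyl group stand cis across C2-C6, and O3 and C8 are three bonds apart along the chain through C6 and C2. Across the arrow, C6-O3 breaks, C2-C8 breaks, C8-O3 forms and C2-C6 rises to a triple bond. At the saddle point these reacting atoms, C2, C6, O3 and C8, form a ring of four atoms. The one molecule gives two: the enol ether `C=[C:8](C)[O:3]C`, in which C8 now bears O3, and the terminal alkyne `[CH:6]#[C:2]CC`, in which the new triple bond has the ethyl group on C2 and the hydrogen on C6. Measured from the minimum at the reactant end of the path, the two barriers share one level, B3LYP-D3(BJ)/def2-SVP, which also gave geometries and harmonic frequencies; the gas counts as ideal, 1 atm, 298.15 K; in this class one molecule passes through the saddle point. To the electronic barrier are added the changes in zero-point energy and thermal enthalpy and the entropy term, which is minus the temperature times the change in entropy. This step's barrier: 98.8 kcal/mol in electronic energy, 94.2 kcal/mol in free energy; the correction is -4.6 kcal/mol. -0.3 kcal/mol is the entropy term by itself: translation and nearly all rotation of the single molecule carry through to the saddle point unchanged. In the 78 steps counted for this class the median correction is -3.0 kcal/mol, four in five from -4.5 kcal/mol to -2.0 kcal/mol; this step's correction lies under that range. The rule to carry over: electronic barrier less 3.0 kcal/mol gives the barrier in free energy, within 1.5 kcal/mol for at least four in five counted steps. 98.8 kcal/mol less 3.0 kcal/mol leaves 95.8 kcal/mol; computed: 94.2 kcal/mol; the gap, 1.6 kcal/mol, lies outside the margin.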